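Let us put the step on the board: `[C@H]1(C[C@@](NC=N1)(COC(=O)c1[nH]cc(Br)c1)C)[C:2](=O)[O-:1].[CH3:8][Br:4]>>C1[C@@H]([C:2](=O)[O:1][CH3:8])N=CN[C@]1(COC(=O)c1cc(Br)c[nH]1)C.[Br-:4]`. Look at the carboxylate group. O1 carries the negative charge as drawn and is bonded to C2, which holds a second oxygen as well. C2 is attached to a ring carbon that bears one hydrogen, and that ring carbon is bonded to a ring nitrogen. The ring has six atoms, two of them nitrogen. Across it sits a quaternary carbon with a methyl group and a methylene group, and that methylene group leads through an ester link to a pyrrole ring bearing bromine. Now the other partner: C8 carries three hydrogens and Br4, and nothing else.

What happens here is a halide displacement at carbon by a carboxylate.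

So which bonds have to change? O1-C8 forms and C8-Br4 breaks. Two questions are open on the board. How long are these two bonds at the saddle point, and how far has each one changed there? The optimised saddle point has lengths of 1.97 Å for O1-C8 and 2.43 Å for C8-Br4 in the transition structure. For comparison, the computed structures on either side have a C8-Br4 distance of 1.96 Å in the path's first minimum and O1-C8 measuring 1.45 Å at the product end of the path.

What angle do the three atoms O1, C8 and Br4 make at the transition state? We find O1-C8-Br4 at 177° at the saddle.

Now let us turn to bond orders, and one note goes on the board: charges and Wiberg bond orders were computed with GFN2-xTB. The transition state has a bond order of 0.33 for O1-C8 at the saddle point and a bond order of 0.57 for C8-Br4. O1 has a neighbour on its other side, C2. What does the calculation say about that bond? We read a bond order of 1.45 for C2-O1.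

Which partner gives electrons? The substrate has given up charge at the transition state, and the bromomethane has taken up charge at the saddle point.

That leaves one question: how high is the climb?

The origin of both geometries and energies is the neural network potential OrbMol v2. One convention for the energies: gas-phase electronic energy is meant, counted from the complex of both partners, except where stated. In the calculation, this step has a barrier of 18.1 kcal/mol. One starting conformer underlies the barrier. The potential approximates ωB97M-V/def2-TZVPD.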